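`C[Si](C)(C)O[CH2:5][C:2][N:7](C)C`

Study notes, groups first, straight off the drawing: N7 with its two methyl groups sits on C2, and the trimethylsilyloxy group sits on C5, right next to it. The whole step is drawn as `C[Si](C)(C)O[CH2:5][C:2][N:7](C)C>>C[Si](C)(C)O/[CH:5]=[CH:2]\[N:7](C)C`. As drawn, from left to right, this step is a 1,2-shift of hydrogen in a singlet carbene.

On the left stands the carbene: C2 is bonded to two atoms, N7 and C5, and holds no hydrogen. C5 is a saturated carbon with four partners: the oxygen of the silyloxy group, C2, H5 and one further hydrogen. On the right stands an open-chain alkene with one substituent on each end: the dimethylamino group at C2, the trimethylsilyloxy group at C5, and one hydrogen on each of the two alkene carbons. Both sides are single neutral molecules with the same atoms, with no ring and no formal charge drawn on either side. The chain of heavy atoms runs from silicon through oxygen, C5 and C2 to N7. The new bond on the product side is H5-C2, and the bond that is gone is H5-C5: H5 passes from C5 to C2. C5-C2, drawn single on the left, rises to a double bond on the right.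

Each reaction energy is taken between the reactant and the product, each at its lowest located minimum; electronic energies in the gas phase are used throughout; one set of geometries, optimised at B3LYP-D3(BJ)/def2-SVP, serves both levels. The reaction energy of this step is -31.9 kcal/mol at M06-2X/def2-TZVP, -30.3 kcal/mol at ωB97M-V/def2-TZVP; that is a shift of +1.6 kcal/mol. Within the class, over 117 counted steps, the same change of level shifts the reaction energy by +2.5 kcal/mol in the median, by +1.8 kcal/mol to +3.1 kcal/mol in eight of ten; this step, one of those counted, lies under that span. For a further step in this class, the class's rule gives its reaction energy at ωB97M-V/def2-TZVP as the one at M06-2X/def2-TZVP plus 2.5 kcal/mol, with a margin of 0.7 kcal/mol, as far as that span reaches from the median; that margin is on the change of level alone. On this step: -31.9 kcal/mol plus 2.5 kcal/mol gives -29.4 kcal/mol; the calculation at ωB97M-V/def2-TZVP has -30.3 kcal/mol, a gap of 0.9 kcal/mol, outside the margin.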